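How high is the barrier of this step, `[C@@H](N)(C[CH2:8]OCCN/C(=N/[H])C)C(O)=O.C1(=O)[N:7](C(c2c1cccc2)=O)[O:5]>>C/C(=N\[H])NCCO[CH:8]C[C@@H](N)C(=O)O.[OH:5][N:7]1C(=O)c2ccccc2C1=O`, and how long are the bonds to H8 at its transition state?

The forecaster judged the phthalimide oxyl to be an electrophilic radical, and it reasoned that the ether oxygen beside C8 should stabilise the radical developing there. The forecaster was given the drawings, the changing bonds, the method and what was asked, but no number.

You can read the essentials off the drawing yourself. C8 is bonded to the ether oxygen and bears H8, and O5 is bonded to the imide nitrogen N7. The bond C8-H8 breaks and a new bond H8-O5 forms.

In kind, the step is a hydrogen atom transfer to the phthalimide N-oxyl radical.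

Now follow the forecaster's reasoning toward a barrier. The forecaster reasoned that the C8-H8 bond should be weaker than an ordinary alkane bond. It expected the alkyl chain on C8 to add a little further stabilisation. The forecaster argued that polar effects should help. It pictured some charge transfer at the saddle point, with electron density moving from the ether carbon toward O5. The forecaster expected the ether oxygen to support that partial positive charge. It also expected contacts from the distant amino acid and amidine groups to stabilise the reactant slightly, and that should raise the barrier a little. The forecaster inferred a figure for the barrier from these points. For the geometry, it expected a stretched C8-H8 bond and a forming H8-O5 bond. The forecaster reasoned that H8 should sit closer to O5 because oxygen-hydrogen bonds should be intrinsically shorter.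

Now we can turn to the calculation. For the energies, the scale is gas-phase electronic energy, from the complex of both partners. The source of the coordinates and energies is OrbMol v2, a neural network potential. The potential imitates ωB97M-V with def2-TZVPD. A small network trained on related steps at the potential's target DFT level corrected each electronic energy.

For the height of the step, the computation shows a barrier that comes to 19.4 kcal/mol; the blind guess of 14.0 kcal/mol for the barrier came out 5.4 kcal/mol too low. On the balance of the whole step, there is a reaction energy that comes to -1.1 kcal/mol from one end of the path to the other, the products lying together as one complex. The barrier counts from a single conformer and arrangement of the partners, and a lower one is not ruled out.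

Take the geometry one bond at a time. N7-O5 is the bond beside the oxyl oxygen, and it shows N7-O5 measuring 1.25 Å at the start of the path, an N7-O5 distance of 1.33 Å at the transition state and an N7-O5 distance of 1.36 Å at the path's product end.

The bond that breaks comes next. The substrate side has C8-H8 of length 1.10 Å at the path's reactant end. Beside that stands a C8-H8 distance of 1.28 Å at the saddle point. The forecast of 1.30 Å for C8-H8 turned out 0.02 Å too long.

Then comes the bond that forms. For this one, the calculation gives H8-O5 measuring 1.00 Å at the product end of the path. The other picture gives an H8-O5 length of 1.30 Å at the saddle. The guess of 1.19 Å for H8-O5 came out 0.11 Å too short. The electronic energies contain no zero-point energy, and a hydrogen moves in this step. A hydrogen bond that is not drawn joins the former H8 to a carbonyl oxygen (four bonds from C8) at the end. A hydrogen bond that is not drawn joins a hydrogen on nitrogen that stays on its atom to a carbonyl oxygen (two bonds from N7) at all three points.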